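Take the reaction as drawn and start with what sits on the reacting atoms: `[CH:7]#[N+:8][O-:5].C[C:6](c1ncco1)=[S:3]>>C[C@@:6]1(c2ncco2)[O:5][N:8]=[CH:7][S:3]1`. What does C7 carry on the left? One hydrogen, and apart from that only its bond to N8. The nitrile oxide runs C7, N8, O5 in that order, with a formal positive charge on N8 and a formal negative charge on O5, and O5 is bound to N8 alone. Now the second molecule: what stands on C6? You see a methyl group and an oxazole ring, and C6 is doubly bound to S3, which carries nothing else. Which atom of the oxazole ring is joined to C6? It is the ring carbon between the ring nitrogen and the ring oxygen, so both of these atoms stand two bonds from C6. As drawn, from left to right, this step is a 1,3-dipolar cycloaddition of a nitrile oxide to a thiocarbonyl group.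

So what has to change? Follow the labels across the arrow. Two bonds form, C7-S3 and O5-C6. Which end of the nitrile oxide goes to which end of the thiocarbonyl group, then? The carbon end, C7, takes the sulfur, and the oxygen end, O5, takes the carbon C6. Does any bond break outright? As drawn, none does. S3-C6 drops to a single bond, and C7-N8 is drawn triple on the left and double on the right. N8-O5 is drawn single on both sides, while the formal charges on N8 and O5 are gone from the product. In the product, C6, O5, N8, C7 and S3 are joined in one ring. What does C6 bear there? Four different groups: the methyl group, the oxazole ring, O5 and S3, and the product is drawn with a defined configuration at this centre. C7 keeps its hydrogen and is now bound to S3 as well. The oxazole ring and the methyl group are drawn unchanged on C6 on both sides of the arrow.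

A bond's progress is the share made of its change in Wiberg bond order from end to end of the path; the energies, electronic, in the gas phase, at B3LYP-D3(BJ)/def2-SVP, count from the complex of the two partners. This step's barrier is 7.8 kcal/mol and its reaction energy -28.9 kcal/mol. At the saddle point C7-S3 measures 2.37 Å (bond order 0.32) and O5-C6 measures 2.50 Å (bond order 0.16). There the two forming bonds have come 23% of their way on the mean; in its class, 64 steps computed alike, the median is 23% and eight of ten lie between 18% and 24%: this step lies at that median. Halved at the median of their reaction energies, -35.4 kcal/mol, these steps show a median of 20% at the saddle points of the more downhill half and of 24% in the other half: in this class the bonds have come less far at the saddle points of the more downhill steps; this step is of the less downhill half. Over 154 classes computed alike the classes' saddle points lie at a median of 26% in the most downhill third of the classes, by their median reaction energies (-108.0 kcal/mol to -35.0 kcal/mol), of 39% in the middle third and of 51% in the third at the uphill end (-10.0 kcal/mol to +38.3 kcal/mol); this step's class, at -35.4 kcal/mol, stands in the first third; for related steps textbooks know this direction, the more downhill the earlier the saddle point, as the Hammond postulate. In this step's class the bonds have come within 5 points of the class's median in eight of ten or more of the steps: so much to allow for on a next step of the class; less far the more downhill that next step is. For steps of this kind the more reliable ωB97M-V/def2-TZVP puts the reaction energy about 10 kcal/mol lower than B3LYP-D3(BJ)/def2-SVP does, which would make it about -39 kcal/mol for this step. At ωB97M-V/def2-TZVP the median reaction energy for this step's class would be about -45 kcal/mol in place of -35.4 kcal/mol.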